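The two reactions differ at one atom. In `FC(F)(F)[C:1]#[N+:8][O-:7].C/[CH:5]=[N:3]/c1ccc(F)cc1>>C[C@H:5]1[O:7][N:8]=[C:1](C(F)(F)F)[N:3]1c1ccc(F)cc1` the trifluoromethyl group sits on C1, and in `[CH:1]#[N+:8][O-:7].C/[CH:5]=[N:3]/c1ccc(F)cc1>>C[C@@H:5]1[O:7][N:8]=[CH:1][N:3]1c1ccc(F)cc1` a hydrogen sits there; the partner is the same in both, with a methyl group on C5 and a fluorophenyl ring on N3. C1 belongs to the chain C1, N8, O7, and the partner brings the double bond N3-C5. Two bonds form, C1-N3 and O7-C5, and a ring of five atoms closes, while N3-C5 drops to a single bond and C1-N8 to a double bond. The varied group therefore stands directly on an atom that gains a bond, and O7 lies at the other end of the chain. What does this one change do to the barrier, and what does it do to each new bond at the transition state?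

Here the level is ωB97M-V/def2-TZVP//B3LYP-D3(BJ)/def2-SVP in the gas phase, energies are told in electronic energy and a barrier is measured from the separated molecules, save where something else is named. In the calculation, from the hydrogen member to the trifluoromethyl member the barrier in electronic energy above the separated molecules at ωB97M-V/def2-TZVP//B3LYP-D3(BJ)/def2-SVP in the gas phase goes down by 4.7 kcal/mol, from 11.6 kcal/mol to 6.9 kcal/mol.

The group stands on C1. The bond to look at next is C1-N3. How long is it at the transition state of each member? In the optimised structures, C1-N3 at the transition state of the hydrogen member, 1.99 Å, is longer than that bond at the transition state of the trifluoromethyl member, 1.95 Å. Bond orders are Wiberg bond orders in the IAO basis, at B3LYP-D3(BJ)/def2-SVP. How far has this bond come? Computed from the bond orders, the share of its change in bond order that C1-N3 has made at the transition state of the hydrogen member, 32%, and that at the transition state of the trifluoromethyl member, 32%, are about the same.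

Then comes O7-C5, the bond at the other end of the chain. For this bond the computed structures show that O7-C5 at the transition state of the trifluoromethyl member, 2.86 Å, is longer than that bond at the transition state of the hydrogen member, 2.49 Å, and the share of its change in bond order that O7-C5 has made at the transition state of the hydrogen member, 16%, is larger than that at the transition state of the trifluoromethyl member, 9%. How do the two new bonds stand against each other within one structure? At the transition state of the trifluoromethyl member, C1-N3 is further along than O7-C5. Where does the transition state lie on the path? The transition state is early in both members.

Where does the step end? For the whole step, the calculation finds that the reaction energy in electronic energy between the separate, relaxed molecules of the two sides at ωB97M-V/def2-TZVP//B3LYP-D3(BJ)/def2-SVP in the gas phase for the hydrogen member, -43.6 kcal/mol, is higher than that for the trifluoromethyl member, -47.1 kcal/mol. A second pair of barriers comes with the geometry calculation: the barrier in electronic energy above the separated molecules at B3LYP-D3(BJ)/def2-SVP in the gas phase for the hydrogen member, 8.0 kcal/mol, is higher than that for the trifluoromethyl member, 2.2 kcal/mol.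

How does the barrier go along with the O7-C5 distance at the transition state?

In this pair the lower barrier in electronic energy above the separated molecules at ωB97M-V/def2-TZVP//B3LYP-D3(BJ)/def2-SVP in the gas phase goes with the longer O7-C5 distance at the transition state.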